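Student: When I read a barrier for this fragmentation, how high is it, and what happens to the number when the level of theory is changed?

Tutor: Let us begin with the molecule itself, `N[C:6](=[O:3])[CH2:2][N:5]1C[CH2:8]1`. A primary amide sits at one end: C6 carries the amino group and the carbonyl oxygen O3. Next to C6 stands the methylene carbon C2, and C2 is bonded to N5, the nitrogen of a three-membered ring. C8 is one of the two ring carbons beside N5, and it bears the hydrogen H8.

The products are `N[C:6]([OH:3])=[CH2:2]` and `C1[N:5]=[CH:8]1`. Reading from one side to the other tells us which bonds change. H8 ends on the oxygen, so O3-H8 forms and C8-H8 breaks. The two fragments part at the methylene carbon, so C2-N5 breaks. In the drawn structures C6-O3 drops to a single bond, C6-C2 rises to a double bond, and N5-C8 rises to a double bond inside the small ring. At the saddle point the reacting atoms O3, H8, C8, N5, C2 and C6 form a ring of six atoms.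

The saddle point and the minima on both sides of it were optimised at B3LYP-D3(BJ)/def2-SVP; every other level is a single point on those geometries. Two questions are open. How high is the climb to the saddle point at each level? By how much does the number move when the level changes?

One convention comes before any energy: what follows is electronic energy at B3LYP-D3(BJ)/def2-SVP in the gas phase wherever nothing else is named, with each barrier counted from the minimum at the reactant end of the path.

Now the barriers, one functional after another: with the saddle point and the minima on both sides kept as optimised at B3LYP-D3(BJ)/def2-SVP, the barrier in electronic energy above the minimum at the reactant end of the path in the gas phase comes to 69.0 kcal/mol at B3LYP/def2-SVP, 73.0 kcal/mol at M06-2X/def2-TZVP and 68.2 kcal/mol at B3LYP-D3(BJ)/def2-SVP.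

The reaction energies deserve a paragraph of their own. For the geometry's own level the calculation gives a reaction energy of 43.3 kcal/mol in electronic energy between the minima at the two ends of the path at B3LYP-D3(BJ)/def2-SVP in the gas phase. Leaving the dispersion term aside, it gives a reaction energy of 40.9 kcal/mol in electronic energy between the minima at the two ends of the path at B3LYP/def2-SVP//B3LYP-D3(BJ)/def2-SVP in the gas phase. With the other functional it gives a reaction energy of 40.9 kcal/mol in electronic energy between the minima at the two ends of the path at M06-2X/def2-TZVP//B3LYP-D3(BJ)/def2-SVP in the gas phase.

Then the shifts against the geometry's own level. As for the dispersion term, at B3LYP-D3(BJ)/def2-SVP, in electronic energy, the D3(BJ) dispersion term moves the barrier, counted from the minimum at the reactant end of the path, by 0.8 kcal/mol, which counts as about the same. As for the other functional and its basis set, going from B3LYP-D3(BJ)/def2-SVP to M06-2X/def2-TZVP//B3LYP-D3(BJ)/def2-SVP, in electronic energy in the gas phase, raises the barrier, counted from the minimum at the reactant end of the path, by 4.8 kcal/mol.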